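`C[C-:8]([N+:1](c1ccncc1)=[CH2:5])[CH:10]=[C:3](C)[CH3:6]>>C/[C:8]([N:1](c1ccncc1)[CH3:5])=[CH:10]/[C:3](C)=[CH2:6]`

`C[C-:8]([N+:1](c1cccnc1)=[CH2:5])[CH:10]=[C:3](C)[CH3:6]>>C/[C:8]([N:1](c1cccnc1)[CH3:5])=[CH:10]/[C:3](C)=[CH2:6]`

The pair shown is made of two reactions of a single class: each time, from left to right as drawn, a [1,6] shift of hydrogen from a methyl group, cis to the dipole on the far carbon of the vinyl group, to the methylene end of a vinyl azomethine ylide, giving an N-methyl-1-aminodiene.

The single change between the two structures is the place of the ring nitrogen in the pyridyl group on N1. Going round the ring from the carbon bonded to N1 to the ring nitrogen, the 4-pyridyl member passes two ring carbons either way, and the 3-pyridyl member passes one ring carbon one way and three the other.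

Left-hand side, both members: N1 carries a formal positive charge and a double bond to the methylene carbon C5. C8 carries a formal negative charge and sits between N1 and C10, and C10 is double-bonded to C3. C6 is a methyl carbon on C3 and holds H6.

Right-hand side, both members: the formal charges are gone. H6-C5 forms and H6-C6 breaks, so C5 is now a methyl carbon on N1 and C6 a methylene end. N1-C5 drops to a single bond, C3-C10 drops to a single bond, and C10-C8 and C6-C3 each rise to a double bond.

On both sides the pyridyl group sits on N1, an atom whose bond to C5 changes. C6 lies four bonds from N1, through C8, C10 and C3.

Lower means more negative or less positive, and a lower member is named only where the two differ by more than 1.0 kcal/mol; both reaction energies are defined alike: the difference between the reactant and the product, each at its lowest located minimum, with the left-hand side subtracted; the four reaction energies are electronic energies, computed for the gas phase; the structures of reactants and products were optimised once, at B3LYP-D3(BJ)/def2-SVP, and both levels use them.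

At B3LYP-D3(BJ)/def2-SVP the reaction energy of the 4-pyridyl member is -30.1 kcal/mol and that of the 3-pyridyl member -27.1 kcal/mol: a difference of 3.0 kcal/mol, and the 4-pyridyl member lies lower.

Taken at ωB97M-V/def2-TZVP, the reaction energy is -34.2 kcal/mol in the 4-pyridyl member's case and -30.9 kcal/mol in the 3-pyridyl member's, so that the 4-pyridyl member lies 3.3 kcal/mol lower.

Subtracting the 4-pyridyl member's reaction energy from the 3-pyridyl member's gives the energy of a formal exchange: the 3-pyridyl member's reaction forwards, the 4-pyridyl member's backwards.

The step from B3LYP-D3(BJ)/def2-SVP to ωB97M-V/def2-TZVP changes the reaction energy of the 4-pyridyl member by -4.1 kcal/mol and that of the 3-pyridyl member by -3.8 kcal/mol; with its sign, the difference is +3.0 kcal/mol before and +3.3 kcal/mol after the change, 0.3 kcal/mol apart.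

In this class, where 58 pairs of 63 reactions are counted, this change of level shifts a reaction energy by 4.7 kcal/mol and the difference within a pair by 0.6 kcal/mol, median sizes; in eight pairs out of ten the difference changes by at most 1.1 kcal/mol; a lower member is named at B3LYP-D3(BJ)/def2-SVP in 51 pairs; at ωB97M-V/def2-TZVP that member stays lower in 48, gives way in none, and the call is too close in 3; this pair was itself counted for the class.

For one more pair from the class, carry the difference at B3LYP-D3(BJ)/def2-SVP over unchanged; eight times out of ten the difference at ωB97M-V/def2-TZVP lies within 1.1 kcal/mol of that; of the 51 ranked pairs the ranking survives in 48; single reaction energies are shifted at least twice as much, 4.7 kcal/mol against 0.6 kcal/mol in the median; what is measured is the change of level, not the error of either level.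

For this pair the rule is off by 0.3 kcal/mol, a miss within the 1.1 kcal/mol that covers eight pairs in ten; at B3LYP-D3(BJ)/def2-SVP as at ωB97M-V/def2-TZVP, the lower reaction energy belongs to the 4-pyridyl member.

How often such an estimate holds was counted on some computed cases of the class; for further cases it may hold less often.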